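Start with what is drawn: `CN(C)C(=O)[C:7]1=[CH:6][C@H:5](C)[O:1][C:4](=O)[CH2:3]1>>CN(C)C(=O)[C:7](/[CH:6]=[CH:5]\C)=[CH2:3].O=[C:4]=[O:1]`. The ring on the left has six atoms. C7 carries the dimethylamide group and a double bond to C6; C5 carries a methyl group and a hydrogen and is bonded to O1; C4 is the carbonyl carbon, placed between O1 and the methylene carbon C3, which is also bonded to C7. To reach the right-hand side, C3-C4 and C5-O1 break. C3-C7 rises to a double bond, C6-C5 rises to a double bond, O1-C4 rises to a double bond, and C7-C6 drops to a single bond. As drawn, from left to right, this step is a retro-hetero-Diels-Alder loss of carbon dioxide from a 3,6-dihydro-2-pyranone to a diene.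

A sceptic wants the terms of any figure for this step settled before trusting it. How high is the saddle point that separates the two sides? What happens to that figure when the kind of energy changes, when the level changes, when the medium changes? Unless something else is named, an energy here is an electronic energy at ωB97M-V/def2-TZVP on geometries from B3LYP-D3(BJ)/def2-SVP in the gas phase, and a barrier is counted from the reactant at its lowest located minimum.

On those terms the step has a 47.8 kcal/mol barrier in electronic energy above the reactant at its lowest located minimum at ωB97M-V/def2-TZVP//B3LYP-D3(BJ)/def2-SVP in the gas phase. Is that the whole answer? Zero-point energy is the first thing to test, and the step then shows a 45.4 kcal/mol barrier in electronic energy with zero-point energy above the reactant at its lowest located minimum at ωB97M-V/def2-TZVP//B3LYP-D3(BJ)/def2-SVP in the gas phase. Enthalpy is next, and here the step carries a 45.6 kcal/mol barrier in enthalpy above the reactant at its lowest located minimum at ωB97M-V/def2-TZVP//B3LYP-D3(BJ)/def2-SVP in the gas phase. Free energy is the next kind to ask about. The step then shows a 45.6 kcal/mol barrier in free energy (harmonic, 1 atm) above the reactant at its lowest located minimum at ωB97M-V/def2-TZVP//B3LYP-D3(BJ)/def2-SVP in the gas phase.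

What about the softest vibrations? One treatment takes each vibration's entropy to lie between that of a harmonic oscillator and that of a free rotor, the softer the vibration the closer to the rotor, and leaves all other vibrational terms harmonic. With that treatment the step shows a 45.3 kcal/mol barrier in free energy (low modes after Grimme, 1 atm) above the reactant at its lowest located minimum at ωB97M-V/def2-TZVP//B3LYP-D3(BJ)/def2-SVP in the gas phase. One setting remains open, the standard state. With the other standard state, the calculation places the low-mode treatment at a 45.3 kcal/mol barrier in free energy (low modes after Grimme, 1 M) above the reactant at its lowest located minimum at ωB97M-V/def2-TZVP//B3LYP-D3(BJ)/def2-SVP in the gas phase and the harmonic treatment at a 45.6 kcal/mol barrier in free energy (harmonic, 1 M) above the reactant at its lowest located minimum at ωB97M-V/def2-TZVP//B3LYP-D3(BJ)/def2-SVP in the gas phase.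

How far does the figure move when the same geometries go to another level? The barrier in electronic energy above the reactant at its lowest located minimum in the gas phase, always with the saddle point and the minima on both sides as optimised at B3LYP-D3(BJ)/def2-SVP, comes to 40.4 kcal/mol at B3LYP-D3(BJ)/def2-SVP, 39.6 kcal/mol at B3LYP-D3(BJ)/6-31G(d), 45.8 kcal/mol at ωB97X-D/def2-TZVP and 47.8 kcal/mol at ωB97M-V/def2-TZVP. Set against the level of the geometries, going from B3LYP-D3(BJ)/def2-SVP to B3LYP-D3(BJ)/6-31G(d)//B3LYP-D3(BJ)/def2-SVP, in electronic energy in the gas phase, moves the barrier, counted from the reactant at its lowest located minimum, by 0.9 kcal/mol, which counts as about the same. For the second comparison, going from B3LYP-D3(BJ)/def2-SVP to ωB97X-D/def2-TZVP//B3LYP-D3(BJ)/def2-SVP, in electronic energy in the gas phase, raises the barrier, counted from the reactant at its lowest located minimum, by 5.4 kcal/mol.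

The medium is the last thing to check. Going from the gas phase to a conductor-like polarizable continuum model of acetonitrile at B3LYP-D3(BJ)/def2-SVP, in electronic energy, lowers the barrier, counted from the reactant at its lowest located minimum, by 2.2 kcal/mol, and going from the gas phase to the SMD (solvation model based on density) continuum model of acetonitrile at B3LYP-D3(BJ)/def2-SVP, in electronic energy, lowers the barrier, counted from the reactant at its lowest located minimum, by 1.9 kcal/mol. For the other liquid, going from the gas phase to a conductor-like polarizable continuum model of toluene at B3LYP-D3(BJ)/def2-SVP, in electronic energy, lowers the barrier, counted from the reactant at its lowest located minimum, by 1.1 kcal/mol, and going from the gas phase to the SMD (solvation model based on density) continuum model of toluene at B3LYP-D3(BJ)/def2-SVP, in electronic energy, moves the barrier, counted from the reactant at its lowest located minimum, by 0.7 kcal/mol, which counts as about the same.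

Where does the step lead? The step shows a reaction energy in electronic energy between the minima at the two ends of the path at B3LYP-D3(BJ)/def2-SVP in the gas phase that comes to 1.6 kcal/mol. It also has a reaction energy in electronic energy between the minima at the two ends of the path at ωB97M-V/def2-TZVP//B3LYP-D3(BJ)/def2-SVP in the gas phase that comes to 3.2 kcal/mol.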